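Faced with `C[S@+:5]([CH2-:8])[CH2:9][CH2:6]c1cccc(Cl)c1>>C[S:5][CH3:8].Clc1cccc([CH:6]=[CH2:9])c1`, the forecaster judged the carbanion carbon C8 on sulfur to be strongly basic. The drawing places the formal negative charge on C8 and the formal positive charge on S5. S5 is bonded to C8, to a methyl group and to C9, and C9 is bonded to C6, which bears H6 and the chlorinated ring. H6-C8 forms, H6-C6 breaks and C9-S5 breaks, and C6-C9 rises to a double bond. The step drawn here, read from left to right, is an alpha',beta elimination of a free sulfonium ylide over five centres, the ylide carbon taking the beta hydrogen, giving an alkene and a sulfide.

The forecaster reasoned that the sulfur end would be well organised for a cyclic transition state. It argued that a proton transfer would prefer a near-linear arrangement, and it expected the cyclic path to raise the barrier for that reason. The aryl ring should weaken H6-C6, and conjugation with the developing double bond should stabilise the transition state. The chlorine on the ring was expected to help slightly by making H6 somewhat more acidic. The forecaster weighed these effects and concluded with one figure for the barrier. For the geometry, H6 was expected to sit roughly midway between C6 and C8. The breaking bond should be stretched, and the forming bond should still be long. The forecaster also expected the step to release energy, since a charge-separated reactant would give two neutral closed-shell molecules. From this it concluded that the transition state would be central.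

For the energies, barriers are counted from the minimum at the reactant end of the path; unless something else is named they are given in electronic energy, in the gas phase, at ωB97M-V/def2-TZVP//B3LYP-D3(BJ)/def2-SVP. How high is the saddle point? The calculation gives a barrier in electronic energy above the minimum at the reactant end of the path at ωB97M-V/def2-TZVP//B3LYP-D3(BJ)/def2-SVP in the gas phase that comes to 17.0 kcal/mol. The blind forecast of 24.0 kcal/mol for the barrier in electronic energy above the minimum at the reactant end of the path at ωB97M-V/def2-TZVP//B3LYP-D3(BJ)/def2-SVP in the gas phase lies 7.0 kcal/mol over the calculated value. The step as a whole carries a -32.9 kcal/mol reaction energy in electronic energy between the minima at the two ends of the path at ωB97M-V/def2-TZVP//B3LYP-D3(BJ)/def2-SVP in the gas phase.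

The saddle point itself has a single imaginary frequency of 573i cm-1. Within that mode, H6-C8 makes up 68% of the stretching of the three forming and breaking bonds in the imaginary mode, while H6-C6 makes up 29% of the stretching of the three forming and breaking bonds in the imaginary mode. The remainder is small: C9-S5 makes up 3% of the stretching of the three forming and breaking bonds in the imaginary mode.

The geometry can be read one bond at a time, opening with the bond that must break at the benzylic carbon. The optimised structures have an H6-C6 distance of 1.10 Å at the reactant end of the path and an H6-C6 distance of 1.24 Å at the transition state. The forecast of 1.35 Å for H6-C6 is 0.11 Å longer than the calculated value. On the receiving side, the path ends with an H6-C8 distance of 1.10 Å at the product end of the path, and the saddle point has an H6-C8 distance of 1.66 Å at the transition state. The forecast of 1.45 Å for H6-C8 is 0.21 Å shorter than the calculated value. Seen side by side, H6-C6 at the transition state, 1.24 Å, is shorter than H6-C8, 1.66 Å. The tie between sulfur and the chain shows a C9-S5 distance of 1.86 Å at the reactant end of the path and a C9-S5 distance of 2.23 Å at the transition state.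

What do the electrons do at this point? The bond orders are of Wiberg's kind, in the IAO basis and the charges are IAO charges, at B3LYP-D3(BJ)/def2-SVP. The saddle point shows an H6-C8 bond order of 0.30 at the transition state, an H6-C6 bond order of 0.63 and a C9-S5 bond order of 0.50. Between the two carbons of the new alkene stands a C6-C9 bond order of 1.21. In the same structure, the bond order of C9-S5 at the transition state, 0.50, is smaller than that of H6-C6, 0.63. Sulfur carries a charge of 0.74 e on S5 at the reactant end of the path and a charge of 0.52 e on S5 at the transition state. The ylide carbon carries a charge of -0.83 e on C8 at the reactant end of the path and a charge of -0.65 e on C8 at the transition state.

How far has each bond come? In the calculation, H6-C8 has covered 31% of the way to its product bond order, and H6-C6 has covered 32% of the way to its product bond order. H6-C6 and H6-C8 are about equally far along at the transition state. For the bond to sulfur, C9-S5 has covered 41% of the way to its product bond order at the transition state. Over the whole set, the three forming and breaking bonds have made 35% of their change in bond order on average. As for the place of the saddle point along the path, the blind forecast that the transition state would be central does not hold: the transition state is early.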